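`C[C:5](=[C:2]=O)/[C:4](C)=[CH:9]/N`

The bonds of this step change in a ring of four atoms at the saddle point, C2, C5, C4 and C9, and the reaction as drawn is `C[C:5](=[C:2]=O)/[C:4](C)=[CH:9]/N>>C[C:5]1=[C:4](C)[C@H:9](N)[C:2]1=O`. A carbon-carbon bond forms, a carbon-carbon single bond becomes a double bond and two carbon-carbon double bonds become single bonds: this step and the other members of its class, steps that start from one molecule, taken from a public data set and computed anew, share this pattern of bonds. Of a structure only the changing bonds, and which of them have an atom in common, decide on membership; 10 non-hydrogen atoms is the largest member's size. The reactant is an open chain of four carbons with a ketene at one end and an enamine at the other. C2 is the central carbon of the ketene, double-bonded to oxygen on one side and to C5 on the other. C5 bears a methyl group and is joined to C4 by a single bond. C4 bears a second methyl group and a double bond to C9. C9, at the other end of the chain, bears one hydrogen and an amino group. Between the two chain ends, C9-C2 forms. C5-C2 drops to a single bond, C5-C4 rises to a double bond, and C4-C9 drops to a single bond. The reactant and the product are isomers. The product is a cyclobutenone, a four-membered carbon ring closed by the new bond. In it C2 is a ketone carbon, C5 and C4 are the two methyl-bearing carbons of the ring double bond, and C9 is a stereocentre holding its hydrogen and amino group. Both barriers count from the minimum at the reactant end of the path, at B3LYP-D3(BJ)/def2-SVP in the gas phase, with geometries and harmonic frequencies of that level; in this class one molecule passes through the saddle point. To the electronic barrier is added the change in zero-point energy, the energy that a molecule's vibrations keep even at absolute zero. This step's barrier goes from 22.6 kcal/mol in electronic energy to 21.2 kcal/mol with zero-point energy: by -1.4 kcal/mol. Counted over 344 of the class's steps, the correction has a median of -1.3 kcal/mol; the middle four fifths reach from -1.8 kcal/mol to -0.8 kcal/mol; the step told here lies inside that range. The rule to carry over: electronic barrier less 1.3 kcal/mol gives the barrier with zero-point energy, within 0.5 kcal/mol for at least four in five counted steps. Here: 22.6 kcal/mol less 1.3 kcal/mol leaves 21.3 kcal/mol, against 21.2 kcal/mol computed: 0.1 kcal/mol apart, inside the margin.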